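Three groups sit around the reacting atoms in `CC(=O)c1ccc([C-:2]([CH:5]=[CH2:9])[N+:4]#[C:8]C)cc1>>CC(=O)c1ccc([C:2]2=[CH:5][CH2:9][C:8](C)=[N:4]2)cc1`: C2 carries a vinyl group and a benzene ring with an acetyl group para to it, and C8 carries a methyl group.

The step drawn here, read from left to right, is a 1,5-electrocyclisation of a C-vinyl nitrile ylide.

Start with the reactant, `[CH2:9]=[CH:5][C-:2]([N+:4]#[C:8]C)c1ccc(C(C)=O)cc1`. Its reacting atoms form a chain of five, joined in the order C9, C5, C2, N4, C8. C2 holds the formal negative charge and N4 the formal positive charge. C2 has three neighbours, C5, N4 and a carbon of the benzene ring, and bears no hydrogen. N4 is joined to C2 by a single bond and to C8 by a triple bond. C5 bears one hydrogen and is joined to C9 by a double bond. C9 is the methylene end of the vinyl group, with two hydrogens. C8 bears no hydrogen. C8 and C9 are the two ends of the chain, and they share no bond in the reactant.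

One bond forms: C8-C9, which joins those two ends, so a ring closes. No bond breaks, and no hydrogen moves. C5-C9 drops to a single bond. C2-C5 rises to a double bond. C8-N4 drops to a double bond. C2-N4 is drawn single on both sides. The acetyl group and the benzene ring are drawn the same on both sides as well.

The product, `CC(=O)c1ccc([C:2]2=[CH:5][CH2:9][C:8](C)=[N:4]2)cc1`, carries no formal charge and has a new five-membered ring with one nitrogen in it, made of C2, C5, C9, C8 and N4. In that ring C9 is a methylene, C8 bears the methyl group and a double bond to N4, and C2 bears the acetylphenyl group and a double bond to C5.

Both barriers count from the reactant at its lowest located minimum, at B3LYP-D3(BJ)/def2-SVP, with geometries and harmonic frequencies of that level, as an ideal gas at 298.15 K and 1 atm; in this class one molecule passes through the saddle point.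

From electronic to Gibbs free energy a barrier adds three changes: zero-point energy, thermal enthalpy, and entropy times minus the temperature.

The barrier goes from 11.7 kcal/mol in electronic energy to 12.5 kcal/mol in free energy: by +0.8 kcal/mol.

One molecule keeps its translation and nearly all its rotation: the entropy term alone comes to +2.0 kcal/mol.

In the 66 reactions counted for this class the median correction is +0.7 kcal/mol, four in five from -0.2 kcal/mol to +1.0 kcal/mol; here it lies inside that range.

Adding 0.7 kcal/mol to the electronic barrier of each of these reactions gave the one in free energy to within 0.9 kcal/mol in at least four cases in five: the margin to keep.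

For this reaction the sum is 12.4 kcal/mol, the computed barrier 12.5 kcal/mol: a gap of 0.1 kcal/mol, inside the margin.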